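Begin with me at the reactant end of the path, before any bond has started to change. The whole step as drawn is `Cl[C:6]#[N+:1][N-:2]c1ccccc1.CS[C:4]#[C:5]C>>CS[c:4]1[n:2](-c2ccccc2)[n:1][c:6](Cl)[c:5]1C`. As drawn, from left to right, this step is a 1,3-dipolar cycloaddition of a nitrile imine to an alkyne.

What do you have at this end? You have two separate molecules, the nitrile imine `Cl[C:6]#[N+:1][N-:2]c1ccccc1` and the alkyne `CS[C:4]#[C:5]C`. Take the nitrile imine and read along its chain of three atoms: C6, N1, N2. C6 carries a chlorine atom and is joined to N1 by a triple bond as drawn. N1 bears the formal positive charge and has no group of its own. N2 bears the formal negative charge and carries a phenyl ring. Now look at the alkyne. C4 and C5 are joined by a triple bond as drawn. C4 carries a methylthio group, attached through its sulfur atom, and C5 carries a methyl group. Notice that none of these five atoms carries a hydrogen.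

Which atoms have to meet? Look at the two ends of the chain and the two ends of the alkyne. Two bonds form: C6-C5 joins the chlorine-bearing carbon to the methyl-bearing carbon, and N2-C4 joins the phenyl-bearing nitrogen to the sulfur-bearing carbon. No bond is drawn as breaking, and no atom leaves.

What do you have at the other end? The product is `CS[c:4]1[n:2](-c2ccccc2)[n:1][c:6](Cl)[c:5]1C`, a ring of five atoms, running C4, N2, N1, C6, C5 and back to C4. Every group stays where it stood: the methylthio group on C4, the phenyl ring on N2, the chlorine atom on C6, the methyl group on C5. N1 remains the one ring atom with no group. C6-N1 and C5-C4 are no longer drawn as triple bonds; both are now bonds of the ring. The formal charges on N1 and N2 are gone from the drawing. And between the two ends? At the saddle point, the reacting atoms C4, C5, C6, N1 and N2 form a ring of five atoms.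

How far a bond has come means the share that it has made of its change in Wiberg bond order between the path's two ends; energies are electronic, at B3LYP-D3(BJ)/def2-SVP, in the gas phase, counted from the complex of the two partners. The barrier comes to 8.8 kcal/mol, the reaction energy to -102.0 kcal/mol. At the saddle point C6-C5 measures 2.34 Å (bond order 0.20) and N2-C4 measures 2.75 Å (bond order 0.11). The 149 steps of its class, computed alike, have a median of 15% for how far the two forming bonds have come at the saddle point, and eight of ten lie between 13% and 17%; here it is 13% on the mean: this step lies at the lower edge of that span, within a point of its end. Of these steps the half with a reaction energy of -107.9 kcal/mol or under has its saddle points at a median of 14%, the other half at 16%: 2 points apart, the more downhill half the less far along, but step by step the tie is weak (a correlation of +0.44 between reaction energy and progress; under +0.50): in this class the two halves do not part clearly; this step is of the less downhill half. Its class beside two others computed alike, in the order of their median reaction energies; each gives that median and the median of how far the bonds have come at the saddle points: this step's own class, 149 steps: -107.9 kcal/mol, 15%; 142 steps of the kind a loss of carbon dioxide from a beta-lactone ([2+2] cycloreversion to an alkene): -14.7 kcal/mol, 59%; 42 steps of the kind a Chugaev elimination: +2.6 kcal/mol, 45%. A next step of this step's class has 2 points to allow for around the class's median: eight of ten or more of its steps keep within that.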